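I start with the bonds in `C=C[N:2]=[N+:1]=[N-:8].C[C:6]#[C:9]C1CCC1>>C=C[n:2]1[n:1][n:8][c:6](C)[c:9]1C1CCC1`. N2-C9 has to form. N8-C6 has to form. Nothing is drawn as breaking. I read the chain of three nitrogens: N2 carries the vinyl group, N1 sits in the middle, N8 is the terminal atom. On the other partner, C6 carries the methyl group and C9 carries the cyclobutyl ring. The new ring runs through N2, N1, N8, C6 and C9. The step drawn here, read from left to right, is a 1,3-dipolar cycloaddition of an azide to an alkyne.

How high is the saddle point between these two ends? Which numbers can I quote for that one structure, and where does each land? I will go one kind of energy at a time, from the bare electronic energy onward.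

I need a convention now. Unless something else is named, an energy here is an electronic energy at ωB97M-V/def2-TZVP on geometries from B3LYP-D3(BJ)/def2-SVP in the gas phase and a barrier is counted from the separated molecules. My base is the bare electronic energy, and the calculation gives a 20.6 kcal/mol barrier at ωB97M-V/def2-TZVP//B3LYP-D3(BJ)/def2-SVP in the gas phase, in electronic energy, above the separated molecules.

Next I add zero-point energy. That brings me to a 21.2 kcal/mol barrier at ωB97M-V/def2-TZVP//B3LYP-D3(BJ)/def2-SVP in the gas phase, in electronic energy with zero-point energy, above the separated molecules. Going from electronic energy to electronic energy with zero-point energy at B3LYP-D3(BJ)/def2-SVP in the gas phase moves the barrier, counted from the separated molecules, by 0.6 kcal/mol: the two values count as about the same.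

Enthalpy is my next stop. I write down a 20.9 kcal/mol barrier at ωB97M-V/def2-TZVP//B3LYP-D3(BJ)/def2-SVP in the gas phase, in enthalpy, above the separated molecules. Going from electronic energy to enthalpy at B3LYP-D3(BJ)/def2-SVP in the gas phase moves the barrier, counted from the separated molecules, by 0.3 kcal/mol: the two values count as about the same.

Now I pass to free energy. The harmonic treatment gives a 33.4 kcal/mol barrier at ωB97M-V/def2-TZVP//B3LYP-D3(BJ)/def2-SVP in the gas phase, in free energy (harmonic, 1 atm), above the separated molecules. Going from electronic energy to free energy (harmonic, 1 atm) at B3LYP-D3(BJ)/def2-SVP in the gas phase raises the barrier, counted from the separated molecules, by 12.8 kcal/mol.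

Then I change the treatment of the low modes. I now hold a 34.2 kcal/mol barrier at ωB97M-V/def2-TZVP//B3LYP-D3(BJ)/def2-SVP in the gas phase, in free energy (low modes after Grimme, 1 atm), above the separated molecules. Going from electronic energy to free energy (low modes after Grimme, 1 atm) at B3LYP-D3(BJ)/def2-SVP in the gas phase raises the barrier, counted from the separated molecules, by 13.6 kcal/mol.

The standard state is the last thing to change. A standard state is the reference concentration or pressure at which each species is taken when its free energy is quoted, and for a dissolved species it is a fixed molar concentration. With the harmonic treatment I now get a 31.5 kcal/mol barrier at ωB97M-V/def2-TZVP//B3LYP-D3(BJ)/def2-SVP in the gas phase, in free energy (harmonic, 1 M), above the separated molecules. Going from electronic energy to free energy (harmonic, 1 M) at B3LYP-D3(BJ)/def2-SVP in the gas phase raises the barrier, counted from the separated molecules, by 10.9 kcal/mol. I bring back the low-mode treatment and arrive at a 32.3 kcal/mol barrier at ωB97M-V/def2-TZVP//B3LYP-D3(BJ)/def2-SVP in the gas phase, in free energy (low modes after Grimme, 1 M), above the separated molecules. Going from electronic energy to free energy (low modes after Grimme, 1 M) at B3LYP-D3(BJ)/def2-SVP in the gas phase raises the barrier, counted from the separated molecules, by 11.7 kcal/mol.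

Where does the step lead? The step shows a reaction energy of -63.0 kcal/mol at B3LYP-D3(BJ)/def2-SVP in the gas phase, in electronic energy, between the minima at the two ends of the path. The calculation reaches a reaction energy of -65.7 kcal/mol at ωB97M-V/def2-TZVP//B3LYP-D3(BJ)/def2-SVP in the gas phase, in electronic energy, between the minima at the two ends of the path.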